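Given `COC(=O)[C:6](C(C)=O)=[N+:5]=[N-:1].C/[CH:4]=[CH:9]\CC#N>>COC(=O)[C@:6]1(C(C)=O)[N:5]=[N:1][C@@H:4](C)[C@H:9]1CC#N`, the forecaster reasoned that C6 should be starved of electrons by its ester and acetyl groups. The step drawn here, read from left to right, is a 1,3-dipolar cycloaddition of a diazo compound to an alkene. Partner A is `COC(=O)[C:6](=[N+:5]=[N-:1])C(C)=O`, which bears N1, N5 and C6, and partner B is `C/[CH:4]=[CH:9]\CC#N`, which bears C4 and C9. As drawn, C6 carries the ester group and the acetyl group, C4 carries a methyl group and C9 carries a cyanomethyl group. Two bonds form, C6-C9 and N1-C4, and the five atoms C6, N5, N1, C4 and C9 close into a ring.

The forecaster reasoned that the filled orbital of the alkene should feed the empty orbital of the diazo compound. It reasoned that this empty orbital would be largest on N1, with C6 the second reactive end. The forecaster expected N1-C4 to be the shorter contact at the transition state. It expected C6-C9 to stay longer because the two carbonyl groups and the cyanomethyl group should get in its way. The forecaster argued that substituents on both alkene carbons should make the climb harder. It thought that a diazo compound so poor in electrons should add to that. The forecaster pictured both contacts as still short of full bonds at the transition state. The forecaster concluded that the transition state would be central.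

What has to be known to test all this? Three things: how long the new contacts are at the transition state, how far the bonds have changed there, and how high the climb is. Here the level is ωB97M-V/def2-TZVP//B3LYP-D3(BJ)/def2-SVP in the gas phase, energies are told in enthalpy and a barrier is measured from the separated molecules, save where something else is named.

Where do the frontier orbitals of the two molecules lie? Partner A has the HOMO of partner A at -7.2 eV at B3LYP-D3(BJ)/def2-SVP and the LUMO of partner A at -2.3 eV at B3LYP-D3(BJ)/def2-SVP. Partner B has the HOMO of partner B at -7.4 eV at B3LYP-D3(BJ)/def2-SVP and the LUMO of partner B at -0.2 eV at B3LYP-D3(BJ)/def2-SVP. Which pairing of a filled with an empty orbital stands nearer? The gap from the HOMO of partner B to the LUMO of partner A at B3LYP-D3(BJ)/def2-SVP, 5.1 eV, is smaller than the gap from the HOMO of partner A to the LUMO of partner B at B3LYP-D3(BJ)/def2-SVP, 7.0 eV.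

Is there one transition state between the two sides, or are there several stops along the way? The path has a single stage, and the saddle point has a single imaginary frequency of 457i cm-1.

How long, then, are the new contacts at that saddle point? Take the carbon-carbon contact: the optimised structure has C6-C9 measuring 2.24 Å at the transition state; the forecast of 2.35 Å for C6-C9 came out 0.11 Å too long, which counts as a hit. The nitrogen-carbon contact needs the same check. Here the calculation has N1-C4 measuring 2.00 Å; the forecast of 2.15 Å for N1-C4 came out 0.15 Å too long, which counts as a hit. A length means little without a yardstick, and the cycloadduct supplies it with C6-C9 measuring 1.55 Å at the product end of the path and N1-C4 measuring 1.48 Å. How is the motion across the saddle point shared out? Of the stretching of the two forming bonds in the imaginary mode, C6-C9 makes up 51%.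

Lengths alone leave open how much bonding is present. Charges are IAO charges and bond orders are Wiberg bond orders in the IAO basis, at B3LYP-D3(BJ)/def2-SVP. The new contacts carry a C6-C9 bond order of 0.36 at the transition state and an N1-C4 bond order of 0.46. The bonds present from the start need checking as well, and they stand at a C6-N5 bond order of 1.15, a C9-C4 bond order of 1.41 and an N5-N1 bond order of 2.24. How far is that along the way? C6-C9 has covered 38% of the way to its product bond order, and N1-C4 has covered 47% of the way to its product bond order. On average the two forming bonds stand at 43% of their change in bond order. On the look of the saddle point, the blind forecast that the transition state would be central holds: this is a central transition state.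

That leaves the energies. What does the whole step come to? The calculation arrives at a reaction energy of -24.1 kcal/mol in enthalpy between the separate, relaxed molecules of the two sides at ωB97M-V/def2-TZVP//B3LYP-D3(BJ)/def2-SVP in the gas phase. What does it cost to bend the two molecules into shape for the encounter? The electronic distortion energy of partner B at B3LYP-D3(BJ)/def2-SVP in the gas phase, 12.5 kcal/mol, is smaller than that of partner A, 30.9 kcal/mol. And what do the bent partners pay back once they face each other? The answer is an electronic interaction energy of -24.9 kcal/mol between the two distorted partners at the transition state at B3LYP-D3(BJ)/def2-SVP in the gas phase. The 30.9 kcal/mol of electronic energy to distort partner A, the 12.5 kcal/mol of electronic energy to distort partner B and the electronic interaction energy of -24.9 kcal/mol between them add up to the barrier of 18.5 kcal/mol in electronic energy above the separated molecules at B3LYP-D3(BJ)/def2-SVP in the gas phase.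

One question remains, the height of the climb in enthalpy. The answer from the calculation is a barrier of 24.4 kcal/mol in enthalpy above the separated molecules at ωB97M-V/def2-TZVP//B3LYP-D3(BJ)/def2-SVP in the gas phase. The blind forecast of 22.0 kcal/mol for the barrier in enthalpy above the separated molecules at ωB97M-V/def2-TZVP//B3LYP-D3(BJ)/def2-SVP in the gas phase came out 2.4 kcal/mol too low.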